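How high is the barrier for this step, and how much does that number depend on the level of theory?

Start with the drawing: `C[C:7]1=[CH:4][CH:9]=[CH:1][C:6](C)(C)[S:5]1>>C[C:7](/[CH:4]=[CH:9]\[CH:1]=[C:6](C)C)=[S:5]`. C6 carries two methyl groups and is bonded to S5 and C1. C7, the other neighbour of S5, carries one methyl group and is drawn with a double bond to C4. C1, C9 and C4 each carry one hydrogen. The ring as drawn has six atoms: S5, C6, C1, C9, C4 and C7.

The step drawn here, read from left to right, is a six-electron ring opening of a 2H-thiopyran, in which the bond from sulfur to the saturated ring carbon breaks, to an open-chain thiocarbonyl compound with a cis middle double bond.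

S5-C6 breaks. On the right of the drawing, S5-C7 rises to a double bond, C6-C1 rises to a double bond and C9-C4 rises to a double bond. C1-C9 drops to a single bond, and C4-C7 drops to a single bond.

The saddle point and the minima on both sides were optimised at B3LYP-D3(BJ)/def2-SVP, and every other level is a single point on those geometries. Two questions are open. How high does the saddle point stand above the reactant? And how far does that height move when only the level changes?

Unless something else is named, barriers are counted from the reactant at its lowest located minimum and given in electronic energy, in the gas phase, at B3LYP-D3(BJ)/def2-SVP.

Take the dispersion term: at B3LYP-D3(BJ)/def2-SVP, in electronic energy, the D3(BJ) dispersion term moves the barrier, counted from the reactant at its lowest located minimum, by 0.3 kcal/mol: the two values count as about the same. Now the next level on these structures: in electronic energy in the gas phase, the change from B3LYP-D3(BJ)/def2-SVP to M06-2X/6-31G(d)//B3LYP-D3(BJ)/def2-SVP raises the barrier, counted from the reactant at its lowest located minimum, by 6.0 kcal/mol. Then, on the same structures, in electronic energy in the gas phase, the change from B3LYP-D3(BJ)/def2-SVP to M06-2X/def2-TZVP//B3LYP-D3(BJ)/def2-SVP raises the barrier, counted from the reactant at its lowest located minimum, by 6.8 kcal/mol. Finally, in electronic energy in the gas phase, the change from B3LYP-D3(BJ)/def2-SVP to ωB97M-V/def2-TZVP//B3LYP-D3(BJ)/def2-SVP raises the barrier, counted from the reactant at its lowest located minimum, by 7.9 kcal/mol.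

For the barriers themselves, level after level on the same structures (the saddle point and the minima on both sides, from B3LYP-D3(BJ)/def2-SVP), the barrier in electronic energy above the reactant at its lowest located minimum in the gas phase reads 24.4 kcal/mol at B3LYP-D3(BJ)/def2-SVP, 24.1 kcal/mol at B3LYP/def2-SVP, 30.4 kcal/mol at M06-2X/6-31G(d), 31.2 kcal/mol at M06-2X/def2-TZVP and 32.3 kcal/mol at ωB97M-V/def2-TZVP.

The product can be set against the reactant on the same structures, in the same order of levels. The calculation begins with a 13.6 kcal/mol reaction energy between the reactant and the product, each at its lowest located minimum, in electronic energy at B3LYP-D3(BJ)/def2-SVP in the gas phase. Next comes a 9.7 kcal/mol reaction energy between the reactant and the product, each at its lowest located minimum, in electronic energy at B3LYP/def2-SVP//B3LYP-D3(BJ)/def2-SVP in the gas phase. The third entry is a 17.4 kcal/mol reaction energy between the reactant and the product, each at its lowest located minimum, in electronic energy at M06-2X/6-31G(d)//B3LYP-D3(BJ)/def2-SVP in the gas phase. The fourth is an 18.0 kcal/mol reaction energy between the reactant and the product, each at its lowest located minimum, in electronic energy at M06-2X/def2-TZVP//B3LYP-D3(BJ)/def2-SVP in the gas phase. The series closes with a 19.7 kcal/mol reaction energy between the reactant and the product, each at its lowest located minimum, in electronic energy at ωB97M-V/def2-TZVP//B3LYP-D3(BJ)/def2-SVP in the gas phase.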